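Bonds to account for in `C=C[N+:4](O)([O-:2])[C:8](N)=O>>C=C[N:4](O)[O:2][C:8](N)=O`: C8-O2 has to be made and N4-C8 has to be broken. A carbon-oxygen bond forms and a carbon-nitrogen bond breaks: this step and the other members of its class, steps that start from one molecule, taken from a public data set and computed anew, share this pattern of bonds. In the steps of one class the same bonds change and the same ones share an atom; the members have at most 10 non-hydrogen atoms. Reactant first, one molecule, with everything hanging on N4. N4 carries four groups: a vinyl group through its inner carbon, a hydroxyl group, the bare oxygen O2 and the carbon C8. As drawn, N4 bears the formal positive charge and O2, bonded to N4 alone, bears the formal negative charge. C8 is the carbon of a carbamoyl group: besides N4 it holds an amino group and a doubly bonded oxygen. Keep the oxygens straight: N4 has two, the one with the hydrogen is the hydroxyl, and the bare one, O2, is the atom that goes on to bond to C8. O2 and C8 both sit on N4, so the new bond joins two atoms that already share a neighbour. N4-C8 breaks and C8-O2 forms in the same step, and at the saddle point the reacting atoms N4, O2 and C8 form a ring of three atoms. New in the product: O2 bridges N4 and C8, the carbamoyl group is now on oxygen, N4 is a neutral nitrogen with three bonds, and neither atom bears a formal charge. Barriers from the minimum at the reactant end of the path, in electronic energy, in the gas phase, on geometries optimised at B3LYP-D3(BJ)/def2-SVP. 17.3 kcal/mol at B3LYP/def2-SVP, 18.1 kcal/mol at B3LYP-D3(BJ)/def2-SVP: this step's barrier moves by +0.8 kcal/mol between the two. Eight of ten of the 145 steps of its class computed alike show a move between +0.2 kcal/mol and +1.2 kcal/mol, with a median of +0.8 kcal/mol: this step lies inside that span. For a next step computed alike expect the barrier at B3LYP-D3(BJ)/def2-SVP within 0.6 kcal/mol of its barrier at B3LYP/def2-SVP plus the class's median: it held in eight of ten or more of these steps. With nothing added this step's barriers at B3LYP/def2-SVP and at B3LYP-D3(BJ)/def2-SVP lie 0.8 kcal/mol apart; the class's median added gives a sum of 18.1 kcal/mol, 0.0 kcal/mol away: within the allowance. This step is one of the 145 steps counted.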